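Bonds to make and break, with the atoms labelled: `COC(=O)[c:5]1[n:2][n:8][cH:6][n:9][n:10]1.C[Si](C)(C)[C:7]#[CH:11]>>COC(=O)[C@:5]12[N:2]=[N:8][C@H:6]([N:9]=[N:10]1)[C:7]([Si](C)(C)C)=[CH:11]2`. The step drawn here, read from left to right, is a Diels-Alder reaction of an azine with an alkyne.

Two bonds form: C5-C11 and C6-C7. No bond is broken outright, and no small molecule leaves in the drawing: every atom of the two reactants stands in the one product. The left-hand molecule is a six-membered ring of four nitrogens and two carbons, with C5 and C6 opposite each other. C5 carries the methyl ester group and C6 a hydrogen. The right-hand molecule is a terminal alkyne: C7 carries the trimethylsilyl group and C11 a hydrogen. The pairing as drawn puts the ester-bearing C5 onto the hydrogen-bearing end of the alkyne, C11, and the hydrogen-bearing C6 onto the silyl-bearing end, C7. The product is a bicycle with C5 and C6 as its bridgeheads, joined by three bridges of two atoms each: N2 and N8, N9 and N10, C7 and C11. Inside the old ring, C5-N2 and C5-N10 drop to a single bond. N8-C6 and N9-C6 drop to a single bond as well. N2-N8 and N9-N10 rise to a double bond. C7-C11 is drawn as a triple bond in the alkyne and as a double bond in the product.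

Geometries, harmonic frequencies and energies are all computed at B3LYP-D3(BJ)/def2-SVP in the gas phase; throughout this class two molecules become one; for both reaction energies the reactant side's energy is taken off the product side's: a difference between the separate, relaxed molecules of the two sides; each species counts as an ideal gas at 1 atm, 298.15 K; what is called the entropy term is minus the temperature times the change of entropy: plus where entropy is lost, minus where it is gained. A correction of +16.7 kcal/mol leads from this step's reaction energy of -41.2 kcal/mol in electronic energy to -24.5 kcal/mol in free energy. The entropy term alone comes to +14.7 kcal/mol: the product is one molecule where two moved and turned freely, and that motion is now vibration; the rest of the correction, +2.0 kcal/mol, is zero-point energy and thermal enthalpy. Whatever the class, over 30,148 computed steps in which two molecules become one, the largest with 28 non-hydrogen atoms, the median of the corrections is +18.1 kcal/mol and four in five fall between +16.0 kcal/mol and +19.8 kcal/mol; without a class to go by, the rule by the count of molecules gives the estimate: the electronic reaction energy plus 18.1 kcal/mol, with a margin of 2.1 kcal/mol. The margin is too narrow for some kinds of joining, though, whose correction is only about 15 kcal/mol. In this class by itself 182 steps are counted: a median correction of +17.7 kcal/mol, with four in five from +15.7 kcal/mol to +19.3 kcal/mol; the step told here stands inside that range. To estimate the reaction energy in free energy of a further step of this class, add 17.7 kcal/mol to its electronic reaction energy and allow a margin of 2.0 kcal/mol (how far that range reaches from its median: at least four in five of the counted steps stay within that margin); the margins told here describe the correction's spread, not the reaction energy's accuracy. For this step the estimate by the count of molecules is -23.1 kcal/mol, the computed value -24.5 kcal/mol: 1.4 kcal/mol away, inside the count's margin of 2.1 kcal/mol. With the class known, -41.2 kcal/mol plus 17.7 kcal/mol comes to -23.5 kcal/mol, which leaves 1.0 kcal/mol to the computed -24.5 kcal/mol, inside the class's margin of 2.0 kcal/mol; on this step the class's rule is the closer of the two.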